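`CC[C:2]([CH:1]=[CH2:3])=[CH2:6].CC(=O)/[CH:4]=[CH:5]/Cl`

Start with what sits on the reacting carbons. On the diene, the ethyl group stands on C2, right next to the methylene end C6, while the other end, C3, carries only hydrogens. On the other partner, C4 bears an acetyl group and C5 bears a chlorine. The step as drawn is `CC[C:2]([CH:1]=[CH2:3])=[CH2:6].CC(=O)/[CH:4]=[CH:5]/Cl>>CC[C:2]1=[CH:1][CH2:3][C@@H:4](C(C)=O)[C@H:5](Cl)[CH2:6]1`.

The step drawn here, read from left to right, is a Diels-Alder reaction.

The new bonds are C3-C4 and C6-C5. C1-C2 rises to a double bond, while C3-C1, C2-C6 and C4-C5 each drop to a single bond. At the transition state, which is exo, the reacting atoms form a ring of six atoms.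

The forecaster reasoned that the ethyl group would raise the diene's reactive orbitals. It expected the acetyl group and the chlorine to pull the other partner the opposite way. The forecaster judged that this polarity match would activate the step. The forecaster argued that two pi bonds would become two sigma bonds and that the substituents would change little in bonding. That trade should release energy.

Now for the height of the climb. Here the level is ωB97M-V/def2-TZVP//B3LYP-D3(BJ)/def2-SVP in the gas phase, energies are told in electronic energy and a barrier is measured from the separated molecules, save where something else is named. The calculation arrives at a barrier that comes to 16.9 kcal/mol in electronic energy above the separated molecules at ωB97M-V/def2-TZVP//B3LYP-D3(BJ)/def2-SVP in the gas phase.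

The blind forecast of 20.0 kcal/mol for the barrier in electronic energy above the separated molecules at ωB97M-V/def2-TZVP//B3LYP-D3(BJ)/def2-SVP in the gas phase was 3.1 kcal/mol too high.

Zero-point energy comes next, with a barrier that comes to 18.2 kcal/mol in electronic energy with zero-point energy above the separated molecules at ωB97M-V/def2-TZVP//B3LYP-D3(BJ)/def2-SVP in the gas phase.

The enthalpy of activation is the difference in heat content between the saddle point and the starting molecules, with vibrations and thermal motion included. For this saddle point, the enthalpy column shows a barrier that comes to 17.7 kcal/mol in enthalpy above the separated molecules at ωB97M-V/def2-TZVP//B3LYP-D3(BJ)/def2-SVP in the gas phase.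

Free energy is the number a synthetic chemist tends to ask for, and here we have a barrier that comes to 30.8 kcal/mol in free energy (harmonic, 1 atm) above the separated molecules at ωB97M-V/def2-TZVP//B3LYP-D3(BJ)/def2-SVP in the gas phase. Treating the low modes after Grimme gives a barrier that comes to 32.0 kcal/mol in free energy (low modes after Grimme, 1 atm) above the separated molecules at ωB97M-V/def2-TZVP//B3LYP-D3(BJ)/def2-SVP in the gas phase. The standard state is the remaining switch, and it gives a barrier that comes to 28.9 kcal/mol in free energy (harmonic, 1 M) above the separated molecules at ωB97M-V/def2-TZVP//B3LYP-D3(BJ)/def2-SVP in the gas phase and a barrier that comes to 30.1 kcal/mol in free energy (low modes after Grimme, 1 M) above the separated molecules at ωB97M-V/def2-TZVP//B3LYP-D3(BJ)/def2-SVP in the gas phase.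

All of these start the count from the separated molecules. The two partners also form a complex, and the count can start there instead. From that complex the calculation has a barrier that comes to 19.8 kcal/mol in electronic energy above the complex of the two partners at ωB97M-V/def2-TZVP//B3LYP-D3(BJ)/def2-SVP in the gas phase. Free energy from the same zero yields a barrier that comes to 23.5 kcal/mol in free energy (harmonic, 1 atm) above the complex of the two partners at ωB97M-V/def2-TZVP//B3LYP-D3(BJ)/def2-SVP in the gas phase. Counted from the complex of the two partners the barrier in electronic energy at B3LYP-D3(BJ)/def2-SVP in the gas phase is 4.8 kcal/mol higher than counted from the separated molecules. One caution: in a basis of this size each partner borrows the other's basis functions once the two are close, which lowers the complex and the transition state by a few kcal/mol against the separated molecules (basis-set superposition).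

That leaves where the step leads. The path ends at a reaction energy that comes to -41.2 kcal/mol in electronic energy between the minima at the two ends of the path at ωB97M-V/def2-TZVP//B3LYP-D3(BJ)/def2-SVP in the gas phase. The separated molecules show a reaction energy that comes to -49.3 kcal/mol in electronic energy between the separate, relaxed molecules of the two sides at ωB97M-V/def2-TZVP//B3LYP-D3(BJ)/def2-SVP in the gas phase. The geometry method reports a reaction energy that comes to -38.0 kcal/mol in electronic energy between the minima at the two ends of the path at B3LYP-D3(BJ)/def2-SVP in the gas phase.

The blind forecast of -38.0 kcal/mol for the reaction energy in electronic energy between the separate, relaxed molecules of the two sides at ωB97M-V/def2-TZVP//B3LYP-D3(BJ)/def2-SVP in the gas phase was 11.3 kcal/mol too high.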